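Student: How high is the barrier of this step, and what margin do I keep on a further step of its class?

Tutor: Take the groups at the reacting atoms straight from the drawing: `CC(=O)[N-:2][N+:6](C)=[CH2:3].COC[CH:1]=[CH2:5]>>COC[C@@H:1]1[CH2:3][N:6](C)[N:2](C(C)=O)[CH2:5]1`. As drawn, from left to right, this step is a 1,3-dipolar cycloaddition of an azomethine imine to an alkene. In the azomethine imine, N2 carries the formal negative charge and an acetyl group, and it is bonded to N6. N6 carries the formal positive charge and a methyl group, and it is double-bonded to C3, a methylene end. In the alkene, the double bond is C1-C5: C5 is a methylene end, and C1 bears one hydrogen and the methoxymethyl group. Two bonds form. C3-C1 forms between the methylene carbon on N6 and the alkene carbon with the methoxymethyl group. N2-C5 forms between the nitrogen with the acetyl group and the methylene end of the alkene. C3-N6 drops to a single bond, and C1-C5 drops to a single bond. The product has a new five-membered ring, closed by these two new bonds, with no formal charge on either nitrogen, and C1 is now a stereocentre.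

In this class two molecules meet at the saddle point; level, geometries and harmonic frequencies: B3LYP-D3(BJ)/def2-SVP, gas phase; both barriers count from the separated molecules. The energy that vibrations keep at absolute zero, the zero-point energy, differs between starting point and saddle point: that difference is added to the electronic barrier. +1.6 kcal/mol: that is the correction of this step, whose barrier is 5.2 kcal/mol in electronic energy and 6.8 kcal/mol with zero-point energy. Four in five of 101 counted steps of the class show a correction from +1.2 kcal/mol to +1.7 kcal/mol, median +1.5 kcal/mol; this step's correction lies inside that range. An estimate for a further step of the class: its electronic barrier and 1.5 kcal/mol on top, give or take 0.3 kcal/mol; at least four counted steps in five bear that out. Checked on this step itself: 6.7 kcal/mol from the rule, 6.8 kcal/mol from the calculation, a distance of 0.1 kcal/mol, inside the margin.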